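Let's put the step on the board: `Cc1ccc(N(C(=O)c2cc(ccc2)N(C)C)C[CH:2]=[CH2:8])[c:9]c1N(C(=O)c1cc(OC)c(cc1)OC)C>>c1c(cc(C(N2C[C@H:2]([CH2:8])[c:9]3c2ccc(c3N(C)C(=O)c2ccc(c(c2)OC)OC)C)=O)cc1)N(C)C`. C9 is a ring carbon that carries the radical, and it sits between two ring carbons that each bear an amide nitrogen. One nitrogen bears a methyl group and a dimethoxybenzoyl group. The other bears a benzoyl group with a dimethylamino substituent, and it also bears the allyl group, whose internal carbon is C2 and whose terminal methylene is C8. One bond forms, C2-C9, and C8-C2 drops to a single bond. In the product the radical sits on C8. This is a five-membered ring closure by an aryl radical onto an allyl group.

What should this cost us? The forecaster reasoned that an aryl radical should be very reactive. It reasoned that the in-plane orbital should overlap well with the alkene. The forecaster thought the tether should hold the alkene close to the radical centre, and it expected the lost rotational freedom of the tether to add to the free energy barrier. The forecaster expected a strongly exothermic step, so the transition state should come with a long forming bond.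

Now let's look at the geometry. How far apart are C2 and C9 in the transition state? The optimised structure has a C2-C9 distance of 2.33 Å at the saddle point. The forecast of 2.30 Å for C2-C9 lay 0.03 Å too short. In the new ring we find a C2-C9 distance of 1.53 Å at the path's product end. On the alkene we read C8-C2 measuring 1.33 Å at the start of the path, then C8-C2 measuring 1.34 Å in the transition state, then C8-C2 measuring 1.48 Å at the product end of the path.

Next we ask about the energy. Gas-phase free energy (298 K, 1 atm, low modes after Grimme) is meant, measured from the reactant-side minimum. A neural network potential named OrbMol v2 produced geometries and energies. For this ring closure we have a barrier of 1.8 kcal/mol. The blind guess of 7.0 kcal/mol for the barrier came out 5.2 kcal/mol too high. And where does that leave the product? The computation returns a reaction energy of -34.3 kcal/mol, from the first minimum to the last. The barrier rests on one initial conformer. The potential approximates ωB97M-V in def2-TZVPD.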